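Let us put on the whiteboard what the forecaster could see, and what was hidden from it. It had the two drawn structures, the list of bonds that change, and the method; it had no number at all. The reactant is `O[C@H:5]1[C@H:7]2[C@H]3C[C@@H:1]1[N:6]32`, and the product is `O/[CH:5]=[CH:7]/[C@H]1C[CH:1]=[N:6]1`. We can read the connectivity ourselves. C1, N6, C7 and C5 make up a four-membered ring in the cage, and C5 carries the hydroxyl group. C5-C1 breaks and C7-N6 breaks. In the drawings C5-C7 rises to a double bond, and C1-N6 rises to a double bond as well. What remains is a four-membered ring with nitrogen in it, bearing an open side chain.

Now the reasoning from those drawings alone. The forecaster reasoned that opening the polycyclic cage would give the step a thermodynamic pull, and that this pull should bring the barrier under that of an ordinary cleavage of a four-membered ring. It thought, though, that two single bonds would have to stretch in a geometry poor for overlap, so the barrier should still stay appreciable. On the two breaking bonds, the forecaster argued that the cleavage between C5 and C1 would be helped at both ends, since C1 would have the nitrogen lone pair beside it and C5 would have its hydroxyl group. The forecaster thought that the cleavage between C7 and N6 would get less help, since C7 would be a plain ring carbon and nitrogen would have to give up bonding. It therefore expected the carbon-carbon distance to be the more stretched of the two at the saddle point, and expected the carbon-nitrogen contact to be still clearly bonding. With one bond expected to be more broken than the other and the new double bonds expected to be partly developed, the forecaster concluded that the transition state would be central.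

Now we turn to the calculation, geometry to begin with. The reacting atoms form a ring of four atoms at the saddle point. We start the carbon-carbon bond from C5-C1 at 1.55 Å at the reactant end of the path. The optimised saddle point has C5-C1 at 1.97 Å at the transition state. The forecast of 2.20 Å for C5-C1 was 0.23 Å too long. For the other breaking bond the starting geometry has C7-N6 at 1.50 Å at the reactant end of the path, and then we find C7-N6 at 2.07 Å at the transition state. On this distance, the forecast of 1.85 Å for C7-N6 was 0.22 Å too short.

Next we ask how much bonding is left in each. A word on definitions: charges are IAO charges and bond orders are Wiberg bond orders in the IAO basis, at B3LYP-D3(BJ)/def2-SVP. We write beside the two bonds that the bond order of C5-C1 at the transition state, 0.52, and that of C7-N6, 0.49, are about the same. Along the whole change, the two breaking bonds have made 47% of their change in bond order on average at the transition state. As for where the saddle point lies, the blind forecast that the transition state would be central holds: the transition state is central.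

That leaves the height. Our convention: unless something else is named, an energy here is an electronic energy at ωB97M-V/def2-TZVP on geometries from B3LYP-D3(BJ)/def2-SVP in the gas phase, and a barrier is counted from the minimum at the reactant end of the path. For the climb the calculation gives a barrier of 49.4 kcal/mol in electronic energy above the minimum at the reactant end of the path at ωB97M-V/def2-TZVP//B3LYP-D3(BJ)/def2-SVP in the gas phase. The blind forecast of 31.0 kcal/mol for the barrier in electronic energy above the minimum at the reactant end of the path at ωB97M-V/def2-TZVP//B3LYP-D3(BJ)/def2-SVP in the gas phase was 18.4 kcal/mol too low.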